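Notes to self on a carbon shift in an open-chain amidine. Start from the drawing: `C/[CH:1]=[C:8](N)/[N:2]=[C:4](/N)[CH2:9]C`. C1 is an alkene carbon that carries a methyl group and a hydrogen. Its partner in the double bond, C8, bears an amino group and is joined to N2. N2 is doubly bonded to C4, and C4 holds a second amino group plus the ethyl group, whose methylene carbon is C9. The chain of reacting atoms therefore runs C1, C8, N2, C4, C9.

The product is `C[CH:1](/[C:8](N)=[N:2]\[C-:4]=[NH2+])[CH2:9]C`. Reading one drawing against the other: C9-C4 breaks and C9-C1 forms, so the whole ethyl group leaves C4 and lands on C1. C8-C1 drops to a single bond, as does N2-C4. C8-N2 rises to a double bond, as does the bond from C4 to its amino nitrogen. C4 is left with N2 and its own nitrogen as sole neighbours, drawn with a formal negative charge beside a positively charged nitrogen. C1 ends up as a saturated carbon bearing methyl, ethyl and a hydrogen.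

The saddle point and both minima were optimised at B3LYP-D3(BJ)/def2-SVP; all other levels here are single points on those geometries. Questions to keep open: how high is the barrier for moving an ethyl group this way? How far does the number differ from one level to another? What does the product cost against the reactant?

Convention before any energy: energies are given in electronic energy at B3LYP-D3(BJ)/def2-SVP in the gas phase, unless something else is named, and a barrier is counted from the minimum at the reactant end of the path.

Barriers now, for the ethyl transfer from C4 to C1: with the saddle point and the minima on both sides kept as optimised at B3LYP-D3(BJ)/def2-SVP, the barrier in electronic energy above the minimum at the reactant end of the path in the gas phase comes to 75.5 kcal/mol at B3LYP-D3(BJ)/def2-SVP, 77.2 kcal/mol at B3LYP/def2-SVP, 80.8 kcal/mol at M06-2X/def2-TZVP and 80.6 kcal/mol at ωB97M-V/def2-TZVP.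

Next the reaction energies, geometry's own level at the top of my list. The calculation finds a 23.8 kcal/mol reaction energy in electronic energy between the minima at the two ends of the path at B3LYP-D3(BJ)/def2-SVP in the gas phase. The same two minima show a 24.2 kcal/mol reaction energy in electronic energy between the minima at the two ends of the path at B3LYP/def2-SVP//B3LYP-D3(BJ)/def2-SVP in the gas phase. Then there is a 24.9 kcal/mol reaction energy in electronic energy between the minima at the two ends of the path at M06-2X/def2-TZVP//B3LYP-D3(BJ)/def2-SVP in the gas phase. The remaining entry is a 24.2 kcal/mol reaction energy in electronic energy between the minima at the two ends of the path at ωB97M-V/def2-TZVP//B3LYP-D3(BJ)/def2-SVP in the gas phase.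

Finally the shifts of the barrier, in the same order of levels. In electronic energy in the gas phase, the change from B3LYP-D3(BJ)/def2-SVP to B3LYP/def2-SVP//B3LYP-D3(BJ)/def2-SVP raises the barrier, counted from the minimum at the reactant end of the path, by 1.7 kcal/mol. In electronic energy in the gas phase, the change from B3LYP-D3(BJ)/def2-SVP to M06-2X/def2-TZVP//B3LYP-D3(BJ)/def2-SVP raises the barrier, counted from the minimum at the reactant end of the path, by 5.2 kcal/mol. In electronic energy in the gas phase, the change from B3LYP-D3(BJ)/def2-SVP to ωB97M-V/def2-TZVP//B3LYP-D3(BJ)/def2-SVP raises the barrier, counted from the minimum at the reactant end of the path, by 5.1 kcal/mol.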